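The reacting atoms of `[N-:6]=[N+:9]=[N:3][c:4]1ncc(-c2c(F)c(F)c(F)c(F)c2F)c[n:2]1` all lie at one corner of a pyrimidine ring. C4, the ring carbon between the two ring nitrogens, carries an azide group through N3. From N3 the chain runs on to the central nitrogen N9, drawn with a positive formal charge, and ends at the terminal nitrogen N6, drawn with a negative one. N2 is one of the two ring nitrogens beside C4 and bears no substituent. The second ring nitrogen, on the other side of C4, carries no label, and none of the changing bonds touches it. The pentafluorophenyl group is attached at the pyrimidine carbon opposite C4, and one ring carbon bearing hydrogen lies between that position and N2. Its five fluorine atoms stand on the benzene ring, away from the reacting atoms in the sense of connectivity alone.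

The step is a ring closure within one molecule. The terminal azide nitrogen joins the ring nitrogen: the N2-N6 bond forms. In the same step C4-N3 gains double-bond character. No bond breaks as drawn.

The product, `Fc1c(F)c(F)c(-c2cn[c:4]3[n:3][n:9][n:6][n:2]3c2)c(F)c1F`, is drawn without formal charges. It has a five-membered ring of four nitrogens and one carbon, fused to a six-membered ring of four carbons and two nitrogens. C4 and N2 belong to both rings, and N3, N9 and N6, once the azide chain, complete the new ring. N2 now has three ring neighbours: C4, N6 and a ring carbon bearing hydrogen. The unlabelled nitrogen stays beside C4 in the six-membered ring, and the pentafluorophenyl group stays on its carbon opposite C4.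

38 reactions that we have computed ourselves make up a card of this reaction's class: each, as drawn, an azide-tetrazole ring closure, each with a path that joins its two ends; all of them start from a 2-azidopyrimidine with a group at position 5. At ωB97M-V/def2-TZVP//B3LYP-D3(BJ)/def2-SVP in the gas phase, all energies are electronic; a barrier counts from the minimum at the reactant end of the path. The card's barriers have a median of 24.2 kcal/mol; eight of ten lie between 23.9 kcal/mol and 24.5 kcal/mol. How far such an estimate carries, the members show: left out in turn and given the median of the others, they are missed by 0.2 kcal/mol on the mean; for 100% of them the estimate lies within two kcal/mol. For this reaction the estimate, the median of the other members, is 24.1 kcal/mol. Its calculated barrier is 24.4 kcal/mol. That lies at the upper edge of the span of the card's middle eight tenths. The estimate came out 0.3 kcal/mol too low, a miss about as large as the card's mean error of 0.2 kcal/mol. At the saddle point, N2-N6 measures 1.93 Å to 1.94 Å in eight of ten of the card's reactions, 1.93 Å by the card's estimate and 1.93 Å in the calculation. As judged by how far its bonds have changed, the saddle point is early.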